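I start with the frontier orbitals of the two molecules in this step: `c1coc(C[C:3][F:8])c1.CC[SiH3:9]>>CC[SiH2:9][C@H:3](Cc1ccco1)[F:8]`. Partner A is `[F:8][C:3]Cc1ccco1`, which bears C3 and F8, and partner B is `CC[SiH3:9]`, which bears H9 and Si9. Partner A has the HOMO of partner A at -6.2 eV at B3LYP-D3(BJ)/def2-SVP and the LUMO of partner A at -2.3 eV at B3LYP-D3(BJ)/def2-SVP. Partner B has the HOMO of partner B at -8.3 eV at B3LYP-D3(BJ)/def2-SVP and the LUMO of partner B at 1.0 eV at B3LYP-D3(BJ)/def2-SVP. I pair each HOMO with the LUMO of the other molecule. Which pairing has the smaller gap? The gap from the HOMO of partner B to the LUMO of partner A at B3LYP-D3(BJ)/def2-SVP, 6.0 eV, is smaller than the gap from the HOMO of partner A to the LUMO of partner B at B3LYP-D3(BJ)/def2-SVP, 7.2 eV. I note that and move on to the atoms.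

C3 carries F8 and a methylene group, and that methylene links it to a five-membered ring with one oxygen. As drawn, C3 has two bonds and no hydrogen. Si9 carries an ethyl group and three hydrogens, and H9 is one of those three. In the product, C3 has four bonds: to F8, to the methylene group, to Si9 and to the former H9. So two bonds form, C3-Si9 and C3-H9, and one breaks, Si9-H9. The step drawn here, read from left to right, is an insertion of a singlet carbene into the Si-H bond of a hydrosilane.

That leaves me three questions. How close are the atoms at the saddle point? Has H9 begun to leave Si9 there? How far has each bond come? I take the geometry now. The optimised structure has a single imaginary frequency of 84i cm-1. It also has lengths of 2.72 Å for C3-Si9 and 2.10 Å for C3-H9 and 1.51 Å for Si9-H9 at the transition state. H9 starts out on Si9, with Si9-H9 at 1.49 Å at the reactant end of the path. The new bonds end up with C3-Si9 at 1.92 Å at the product end of the path and C3-H9 at 1.11 Å.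

Lengths alone leave the third question open, and I turn to bond orders. Bond orders are Wiberg bond orders in the IAO basis and charges are IAO charges, at B3LYP-D3(BJ)/def2-SVP. C3-Si9 has made 16% of its change in bond order at the transition state, and C3-H9 has made 10% of its change in bond order. On the breaking side, Si9-H9 has made 11% of its change in bond order. Si9-H9 and C3-H9 are about equally far along at the transition state. On average the three forming and breaking bonds stand at 12% of their change in bond order at the transition state. Where on the path does this place the step? The saddle point is early.

Now I want energies, and I fix the convention for them: unless something else is named, an energy here is a free energy (low modes after Grimme, 1 atm) at PBE0-D3(BJ)/def2-TZVP on geometries from B3LYP-D3(BJ)/def2-SVP in the gas phase and a barrier is counted from the separated molecules. What does it cost to bend each molecule into shape? Partner A needs 1.2 kcal/mol of electronic energy to distort partner A into its transition-state shape at B3LYP-D3(BJ)/def2-SVP in the gas phase. Partner B needs 2.2 kcal/mol of electronic energy to distort partner B into its transition-state shape at B3LYP-D3(BJ)/def2-SVP in the gas phase. What do the bent molecules get back from each other? The calculation has an electronic interaction energy of -7.8 kcal/mol between the two distorted partners at the transition state at B3LYP-D3(BJ)/def2-SVP in the gas phase.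

How high is the climb? The step has a 10.6 kcal/mol barrier in free energy (low modes after Grimme, 1 atm) above the separated molecules at PBE0-D3(BJ)/def2-TZVP//B3LYP-D3(BJ)/def2-SVP in the gas phase. Where does it end? It ends with a -68.8 kcal/mol reaction energy in free energy (low modes after Grimme, 1 atm) between the separate, relaxed molecules of the two sides at PBE0-D3(BJ)/def2-TZVP//B3LYP-D3(BJ)/def2-SVP in the gas phase.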